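A four-membered ring. I see the forecaster thought of that before anything else. The forecaster pictured the four reacting atoms closing into a small ring at the transition state. It reasoned that two sigma bonds breaking while one sigma bond and one pi bond form in such a ring would keep poor overlap. That should cost energy.

Let me check the structures myself. The reactant is `N#[C:6][CH2:8][CH2:5][OH:9]`. C6 bears the nitrogen of the cyano group and is bonded to C8. C8 is bonded to C5. C5 carries the hydroxyl oxygen O9. The products are `[CH2:8]=[CH2:5]` and `N#[C:6][OH:9]`. So I can list the changes. O9-C6 forms. C8-C6 breaks. C5-O9 breaks. C5-C8 rises to a double bond. Four atoms, one ring. Good.

Back to the forecast. The forecaster argued that the carbon of the cyano group is linear and would have to bend to accept the oxygen. It reasoned that this deformation would add to the cost. The forecaster judged the overall change to be uphill, since a carbon-carbon sigma bond would be traded for a pi bond only. From an uphill step the forecaster inferred a transition state that should look like the products. It expected the breaking carbon-carbon bond to be substantially stretched and the new carbon-oxygen bond to be fairly short. So it expected a late transition state and a high barrier.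

Now the saddle point. I begin with geometry. The calculation gives lengths of 1.52 Å for O9-C6 and 1.62 Å for C8-C6 and 1.93 Å for C5-O9 at the transition state.

Lengths alone do not tell me how far each bond has come. I need bond orders. A word on what they are: bond orders are Wiberg bond orders in the IAO basis and charges are IAO charges, at B3LYP-D3(BJ)/def2-SVP on the data set's geometries. The calculation gives O9-C6 with a bond order of 0.73 at the transition state and C8-C6 with a bond order of 0.77. The other breaking bond comes out as C5-O9 with a bond order of 0.46, and the ethylene bond as C5-C8 with a bond order of 1.18. I set the two breaking bonds side by side: the bond order of C8-C6 at the transition state, 0.77, is larger than that of C5-O9, 0.46.

How far has each come? On the new bond: O9-C6 stands at 62% of its change in bond order at the transition state. On the two breaking bonds: C8-C6 stands at 27% of its change in bond order, and C5-O9 stands at 53% of its change in bond order. I commit to two comparisons. O9-C6 is further along than C8-C6 at the transition state. At the transition state, C5-O9 is further along than C8-C6. For the ring as a whole, on average the three forming and breaking bonds stand at 47% of their change in bond order at the transition state. The calculation also gives a synchronicity of 0.78 at the transition state.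

Where does the charge sit? The calculation puts 0.23 e on C6 at the transition state and -0.45 e on O9. The two methylene carbons carry -0.31 e on C8 and -0.09 e on C5.

Now I need energies. The convention comes before them: the level is B3LYP-D3/TZVP in the gas phase and the energies are given in electronic energy, unless something else is named; a barrier is counted from the reactant as the data set optimised it on its own. The RGD1 data set gives the energies, at B3LYP-D3/TZVP; ours, on the set's geometries, are the bond orders and charges, at B3LYP-D3(BJ)/def2-SVP; the set assigned the saddle point to this reaction with a trained classifier, and it reports no path followed from it at a DFT level. The calculation gives a barrier of 77.3 kcal/mol in electronic energy at B3LYP-D3/TZVP in the gas phase (above the reactant as the data set optimised it on its own). For the two sides it gives a reaction energy of 31.5 kcal/mol in electronic energy at B3LYP-D3/TZVP in the gas phase (between the molecules of the two sides, each as the data set optimised it on its own). For the way back it gives a 45.8 kcal/mol reverse barrier in electronic energy at B3LYP-D3/TZVP in the gas phase (above the separate products, each as the data set optimised it on its own).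

Now the verdicts, item by item. On the barrier: the blind forecast of 72.0 kcal/mol for the barrier in electronic energy at B3LYP-D3/TZVP in the gas phase (above the reactant as the data set optimised it on its own) was 5.3 kcal/mol too low. On the new carbon-oxygen bond: the blind forecast of 1.85 Å for O9-C6 at the transition state was 0.33 Å too long. On the breaking carbon-carbon bond: the forecast of 2.10 Å for C8-C6 was 0.48 Å too long. On the place of the saddle point: the blind forecast that the transition state would be late does not hold: the saddle point is central.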